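`Clc1cnc[c:5]([N:1]=[N+:4]=[N-:2])[n:9]1`

Student: If I change the level of theory, how much does the barrier of this step change?

Tutor: Begin with the drawing. The starting molecule has a six-membered ring of four carbons and two nitrogens, and a chlorine sits on one of those carbons. The azide group sits on C5, and right next to C5 in the ring stands the nitrogen N9. The other ring neighbour of N9 is the carbon that bears the chlorine. The azide chain runs from N1 through N4 to N2, and N2 is its free end. The reaction as drawn is `Clc1cnc[c:5]([N:1]=[N+:4]=[N-:2])[n:9]1>>Clc1cnc[c:5]2[n:1][n:4][n:2][n:9]12`. The bond N9-N2 forms, and this closes a new ring of C5, N1, N4, N2 and N9. The chlorine stays on its carbon on both sides of the arrow. The step drawn here, read from left to right, is an azide-tetrazole ring closure.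

The saddle point of this step and the minima on both sides were optimised at B3LYP-D3(BJ)/def2-SVP in the gas phase. Every other level is a single point on those same structures. Two questions are open. Going from the geometry's own level to each of the others, how far does the barrier shift? And what reaction energy does each level give for the same pair of minima?

One convention comes first: what follows is electronic energy at B3LYP-D3(BJ)/def2-SVP in the gas phase, with each barrier counted from the reactant at its lowest located minimum, wherever nothing else is named.

Start with the dispersion term alone: at B3LYP-D3(BJ)/def2-SVP, in electronic energy, the D3(BJ) dispersion term moves the barrier, counted from the reactant at its lowest located minimum, by 0.7 kcal/mol: the two values count as about the same. Now take the other names in turn. Next, in electronic energy in the gas phase, the change from B3LYP-D3(BJ)/def2-SVP to M06-2X/6-31G(d)//B3LYP-D3(BJ)/def2-SVP moves the barrier, counted from the reactant at its lowest located minimum, by 0.1 kcal/mol: the two values count as about the same. For the third name, in electronic energy in the gas phase, the change from B3LYP-D3(BJ)/def2-SVP to PBE0-D3(BJ)/def2-SVP//B3LYP-D3(BJ)/def2-SVP moves the barrier, counted from the reactant at its lowest located minimum, by 0.0 kcal/mol: the two values count as about the same. Two levels remain, and they share one name and differ in basis set. With the first of them, in electronic energy in the gas phase, the change from B3LYP-D3(BJ)/def2-SVP to ωB97X-D/def2-SVP//B3LYP-D3(BJ)/def2-SVP raises the barrier, counted from the reactant at its lowest located minimum, by 1.4 kcal/mol. With the second, in electronic energy in the gas phase, the change from B3LYP-D3(BJ)/def2-SVP to ωB97X-D/def2-TZVP//B3LYP-D3(BJ)/def2-SVP moves the barrier, counted from the reactant at its lowest located minimum, by 0.7 kcal/mol: the two values count as about the same.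

Now the barriers themselves, in the same order: one set of structures, the saddle point and the minima on both sides as optimised at B3LYP-D3(BJ)/def2-SVP, gives a barrier in electronic energy above the reactant at its lowest located minimum in the gas phase of 24.2 kcal/mol at B3LYP-D3(BJ)/def2-SVP, 24.9 kcal/mol at B3LYP/def2-SVP, 24.1 kcal/mol at M06-2X/6-31G(d), 24.2 kcal/mol at PBE0-D3(BJ)/def2-SVP, 25.6 kcal/mol at ωB97X-D/def2-SVP and 24.9 kcal/mol at ωB97X-D/def2-TZVP.

Then the reaction energies, in that order again. For the pair of minima, the calculation finds a reaction energy of 8.3 kcal/mol in electronic energy between the reactant and the product, each at its lowest located minimum at B3LYP-D3(BJ)/def2-SVP in the gas phase. Beside that stands a reaction energy of 9.4 kcal/mol in electronic energy between the reactant and the product, each at its lowest located minimum at B3LYP/def2-SVP//B3LYP-D3(BJ)/def2-SVP in the gas phase. Next comes a reaction energy of 2.1 kcal/mol in electronic energy between the reactant and the product, each at its lowest located minimum at M06-2X/6-31G(d)//B3LYP-D3(BJ)/def2-SVP in the gas phase, and then a reaction energy of 4.1 kcal/mol in electronic energy between the reactant and the product, each at its lowest located minimum at PBE0-D3(BJ)/def2-SVP//B3LYP-D3(BJ)/def2-SVP in the gas phase. The closing pair is a reaction energy of 4.8 kcal/mol in electronic energy between the reactant and the product, each at its lowest located minimum at ωB97X-D/def2-SVP//B3LYP-D3(BJ)/def2-SVP in the gas phase and a reaction energy of 4.1 kcal/mol in electronic energy between the reactant and the product, each at its lowest located minimum at ωB97X-D/def2-TZVP//B3LYP-D3(BJ)/def2-SVP in the gas phase.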